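How high is the barrier of this step, and how can one saddle point carry several numbers?

Let us start with the groups on the reacting atoms in `C[CH:6]=[N+:5]=[N-:7].COC[C:4]#[C:9]C>>COC[C:4]1=[C:9](C)[C@H:6](C)[N:5]=[N:7]1`. C6 is the diazo carbon, and it bears a methyl group and a hydrogen. Next to it stands N5 with the formal plus charge, and N7 at the end has the formal minus charge. On the other partner, C9 bears a methyl group and C4 bears a methoxymethyl group.

The step drawn here, read from left to right, is a 1,3-dipolar cycloaddition of a diazo compound to an alkyne.

Two bonds form here: C6-C9 and N7-C4. C6-N5 drops to a single bond. C9-C4 is triple on the left and drawn double on the right. The reacting atoms form a ring of five atoms at the transition state.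

Before any energy appears, consider what a forecaster made of these structures. The forecaster reasoned that the methyl group on C6 would make the diazo compound a better nucleophilic partner. The forecaster thought the alkyne would be unactivated because neither substituent would withdraw electrons. The forecaster argued that an alkyne substituted at both ends would be harder to approach than a terminal one. The forecaster concluded that these features should push the barrier up. The forecaster expected the step to release energy because the diazo group would be high in energy. The forecaster reasoned that the ring would also gain conjugated carbon-carbon and nitrogen-nitrogen double bonds.

Now to your question. Any barrier needs a stated convention.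

The setting, unless another is named: electronic energy, ωB97M-V/def2-TZVP//B3LYP-D3(BJ)/def2-SVP, the gas phase, with a barrier measured from the separated molecules.

For this saddle point the calculation arrives at a barrier that comes to 15.2 kcal/mol in electronic energy above the separated molecules at ωB97M-V/def2-TZVP//B3LYP-D3(BJ)/def2-SVP in the gas phase.

The blind forecast of 20.0 kcal/mol for the barrier in electronic energy above the separated molecules at ωB97M-V/def2-TZVP//B3LYP-D3(BJ)/def2-SVP in the gas phase came out 4.8 kcal/mol too high.

That is one setting among several for the same saddle point. The next question is what other levels give on unchanged geometries.

With the saddle point and the minima on both sides kept as optimised at B3LYP-D3(BJ)/def2-SVP, the barrier in electronic energy above the separated molecules in the gas phase comes to 12.1 kcal/mol at B3LYP-D3(BJ)/def2-SVP, 17.7 kcal/mol at B3LYP/6-31G(d), 14.1 kcal/mol at B3LYP-D3(BJ)/def2-TZVP, 17.3 kcal/mol at ωB97X-D/def2-TZVP and 15.2 kcal/mol at ωB97M-V/def2-TZVP.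

Take the shifts one at a time, against the level that supplied the geometries.

Set against B3LYP-D3(BJ)/def2-SVP, B3LYP/6-31G(d)//B3LYP-D3(BJ)/def2-SVP raises the barrier, counted from the separated molecules, by 5.6 kcal/mol; both barriers are in electronic energy in the gas phase. Next, set against B3LYP-D3(BJ)/def2-SVP, B3LYP-D3(BJ)/def2-TZVP//B3LYP-D3(BJ)/def2-SVP raises the barrier, counted from the separated molecules, by 2.0 kcal/mol; both barriers are in electronic energy in the gas phase. The third shift reads this way: set against B3LYP-D3(BJ)/def2-SVP, ωB97X-D/def2-TZVP//B3LYP-D3(BJ)/def2-SVP raises the barrier, counted from the separated molecules, by 5.2 kcal/mol; both barriers are in electronic energy in the gas phase.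

Solvent comes last, with four continuum models to go through.

One solvent comes first: going from the gas phase to a conductor-like polarizable continuum model of acetonitrile at B3LYP-D3(BJ)/def2-SVP, in electronic energy, moves the barrier, counted from the separated molecules, by 0.9 kcal/mol: the two values count as about the same, and going from the gas phase to the SMD (solvation model based on density) continuum model of acetonitrile at B3LYP-D3(BJ)/def2-SVP, in electronic energy, moves the barrier, counted from the separated molecules, by 0.8 kcal/mol: the two values count as about the same.

The other solvent comes then: going from the gas phase to a conductor-like polarizable continuum model of toluene at B3LYP-D3(BJ)/def2-SVP, in electronic energy, moves the barrier, counted from the separated molecules, by 0.6 kcal/mol: the two values count as about the same, and going from the gas phase to the SMD (solvation model based on density) continuum model of toluene at B3LYP-D3(BJ)/def2-SVP, in electronic energy, moves the barrier, counted from the separated molecules, by 0.8 kcal/mol: the two values count as about the same.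

All that concerned the climb, and the path goes on over the top to the ring. The product ring holds five atoms: C4, C9, C6, N5 and N7.

The path ends with a -55.4 kcal/mol reaction energy in electronic energy between the minima at the two ends of the path at ωB97M-V/def2-TZVP//B3LYP-D3(BJ)/def2-SVP in the gas phase.

The geometry's level gives a -51.9 kcal/mol reaction energy in electronic energy between the minima at the two ends of the path at B3LYP-D3(BJ)/def2-SVP in the gas phase.

The separated molecules give a -58.9 kcal/mol reaction energy in electronic energy between the separate, relaxed molecules of the two sides at ωB97M-V/def2-TZVP//B3LYP-D3(BJ)/def2-SVP in the gas phase.

The blind forecast of -40.0 kcal/mol for the reaction energy in electronic energy between the separate, relaxed molecules of the two sides at ωB97M-V/def2-TZVP//B3LYP-D3(BJ)/def2-SVP in the gas phase came out 18.9 kcal/mol too high.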